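Two bonds have to be made and one broken in `O=[N+]([O-])c1cccc(C[C:6]#[CH:4])c1.Cl[B:5](Cl)[Cl:9]>>O=[N+]([O-])c1cccc(C/[C:6](=[CH:4]/[B:5](Cl)Cl)[Cl:9])c1`: C4-B5 and C6-Cl9 form, and B5-Cl9 breaks. C4 is the terminal carbon of the triple bond and carries its hydrogen on both sides of the arrow; C6 is the inner carbon, joined to the methylene group on the ring. In the product C4-C6 is drawn as a double bond, with boron on C4 and chlorine on C6. B5 enters with three chlorines and leaves with two. The nitro group and the ring are drawn alike on both sides. The step drawn here, read from left to right, is a haloboration of an alkyne, boron and the halogen adding to one side over four centres.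

The saddle point of this step and the minima on both sides were optimised at B3LYP-D3(BJ)/def2-SVP in the gas phase, and every other level here is a single point on those structures. How high is the saddle point? What energy separates the two sides? And what do these two quantities come to at the other levels?

One convention comes before any number: unless the sentence names something else, read every energy as electronic energy at B3LYP-D3(BJ)/def2-SVP in the gas phase and every barrier as measured from the separated molecules. For the passage through the saddle point, the calculation finds an 8.2 kcal/mol barrier in electronic energy above the separated molecules at B3LYP-D3(BJ)/def2-SVP in the gas phase. The same structures yield a -23.8 kcal/mol reaction energy in electronic energy between the separate, relaxed molecules of the two sides at B3LYP-D3(BJ)/def2-SVP in the gas phase.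

The next level differs from the first in its basis set. What does the saddle point come to there? On the same geometries the passage through it takes a 12.3 kcal/mol barrier in electronic energy above the separated molecules at B3LYP-D3(BJ)/def2-TZVP//B3LYP-D3(BJ)/def2-SVP in the gas phase. Going from B3LYP-D3(BJ)/def2-SVP to B3LYP-D3(BJ)/def2-TZVP//B3LYP-D3(BJ)/def2-SVP, in electronic energy in the gas phase, raises the barrier, counted from the separated molecules, by 4.1 kcal/mol. For the two sides, the computed value is a -20.8 kcal/mol reaction energy in electronic energy between the separate, relaxed molecules of the two sides at B3LYP-D3(BJ)/def2-TZVP//B3LYP-D3(BJ)/def2-SVP in the gas phase.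

The last level differs from the second in its functional. The saddle point now carries a 9.0 kcal/mol barrier in electronic energy above the separated molecules at PBE0-D3(BJ)/def2-TZVP//B3LYP-D3(BJ)/def2-SVP in the gas phase. Going from B3LYP-D3(BJ)/def2-SVP to PBE0-D3(BJ)/def2-TZVP//B3LYP-D3(BJ)/def2-SVP, in electronic energy in the gas phase, moves the barrier, counted from the separated molecules, by 0.8 kcal/mol: the two values count as about the same. Between the two sides stands a -24.6 kcal/mol reaction energy in electronic energy between the separate, relaxed molecules of the two sides at PBE0-D3(BJ)/def2-TZVP//B3LYP-D3(BJ)/def2-SVP in the gas phase.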